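In the reaction `COC(OC)/[N:5]=[C:8](\C)[N-:6][N+:3]#[C:2]C>>COC(OC)[n:5]1[c:2](C)[n:3][n:6][c:8]1C` one bond has to be made, C2-N5, and none has to be broken. Reactant and product are isomers: no atom enters or leaves, and no hydrogen atom moves. The open chain of the reactant runs from C2, which carries a methyl group, through N3 and N6 to C8, which carries another methyl group, and on to N5, which carries the dimethoxymethyl group. C2 and N5 are the two ends of this chain, so a bond between them closes a ring. In the drawing of the reactant, N3 bears a formal positive charge and N6 a formal negative charge, whereas the product bears no formal charges. C2-N3 is drawn as a triple bond in the reactant and as a double bond in a Kekulé form of the product. The ring has N3 and N6 as neighbours, with C2 and C8 on either side of them and N5 between C2 and C8. The two methyl groups stay on C2 and C8, and the dimethoxymethyl group stays on N5, with both of its oxygen atoms untouched. The product `COC(OC)n1c(C)nnc1C` holds a five-membered ring.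

As drawn, from left to right, this step is a ring closure of an N-imidoyl nitrile imine to a 4H-1,2,4-triazole.

Along the path, unless something else is named, an energy here is an electronic energy at B3LYP-D3(BJ)/def2-SVP in the gas phase, and a barrier is counted from the minimum at the reactant end of the path. The bond orders are of Wiberg's kind, in the IAO basis. Along the path the bonds change in one stage.

Where does the transition state lie? The transition state lies at 7% of the stretch of the path in which the bonds change, and judged by how far the bond changes have come, the transition state is early. How high does the transition state stand above the reactant? The calculation finds a barrier in electronic energy above the minimum at the reactant end of the path at B3LYP-D3(BJ)/def2-SVP in the gas phase that comes to 3.2 kcal/mol and a barrier in electronic energy above the minimum at the reactant end of the path at ωB97M-V/def2-TZVP//B3LYP-D3(BJ)/def2-SVP in the gas phase that comes to 2.2 kcal/mol.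

At the transition state, the atoms to look at are C2 and N5. 7% into the stretch of the path in which the bonds change, the electronic energy at B3LYP-D3(BJ)/def2-SVP in the gas phase stands at 3.2 kcal/mol above the minimum at the reactant end of the path; C2-N5 is 2.53 Å long (bond order 0.14).

At which point of the stretch is C2-N5 midway through its change? C2-N5 reaches half of its change at 56% of the stretch of the path in which the bonds change.

C2-N5 is the bond to look at again on the way down the path. 74% into the stretch of the path in which the bonds change, the electronic energy at B3LYP-D3(BJ)/def2-SVP in the gas phase stands at 18.0 kcal/mol below the minimum at the reactant end of the path; C2-N5 is 1.77 Å long (bond order 0.84). At 74% of that stretch the path is not yet at its end: the energy there lies 36.1 kcal/mol above the minimum at the product end of the path. The step has a -54.1 kcal/mol reaction energy in electronic energy between the minima at the two ends of the path at B3LYP-D3(BJ)/def2-SVP in the gas phase.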